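`C[SiH:1](C)[CH2:9][C:3](c1cccc(C=O)c1)=[O:7]`

Si1-C9 has to break and Si1-O7 has to form in `C[SiH:1](C)[CH2:9][C:3](c1cccc(C=O)c1)=[O:7]>>C[SiH:1](C)[O:7][C:3](c1cccc(C=O)c1)=[CH2:9]`. As drawn, from left to right, this step is a 1,3-shift of a silyl group from carbon to oxygen.

The reactant is a ketone with a silyl group on the methylene carbon next to its carbonyl carbon. Si1 bears two methyl groups and one hydrogen, and its fourth bond runs to C9. C9 bears two hydrogens and is joined to C3, the carbonyl carbon, whose double bond goes to O7. In the reactant, O7 is bonded to C3 alone. C3 also bears a six-membered benzene ring, and that ring carries an aldehyde group in the meta position, with one ring carbon between the carbon attached to C3 and the carbon that bears the aldehyde group. The molecule therefore holds two carbonyl groups, and the labels mark just one of them, the ketone. The aldehyde group and the benzene ring lie outside the list of changing bonds, as do the two methyl groups and the hydrogen on Si1.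

The atoms C9, C3 and O7 form a chain of three, and Si1 is bonded to C9 at one end of that chain in the reactant and to O7 at the other end in the product. C9-C3 rises to a double bond, and C3-O7 drops to a single bond. The product is a silyl enol ether: O7 now links Si1 to C3, and C9 is a terminal methylene carbon, double-bonded to C3.

Both barriers count from the reactant at its lowest located minimum, at B3LYP-D3(BJ)/def2-SVP in the gas phase, with geometries and harmonic frequencies of that level; in this class one molecule passes through the saddle point. Zero-point energy is what a molecule's vibrations keep at absolute zero; a barrier takes in its change from starting point to saddle point. In electronic energy 32.9 kcal/mol, with zero-point energy 31.9 kcal/mol: this reaction's correction comes to -1.0 kcal/mol. Four in five of 135 counted reactions of the class show a correction from -1.2 kcal/mol to -0.8 kcal/mol, median -1.0 kcal/mol. For a further reaction of the class: its electronic barrier less 1.0 kcal/mol, margin 0.2 kcal/mol: enough in at least four of five counted reactions. For this reaction the median correction gives 31.9 kcal/mol, the computed barrier 31.9 kcal/mol: a gap of 0.0 kcal/mol, inside the margin.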